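Cyano member: `Br[c:8]1[cH:1][cH:4]o[cH:5]1.C[C:9](C#N)=[CH2:3]>>C[C@@:9]1(C#N)[C@H:5]2O[C@H:4]([CH:1]=[C:8]2Br)[CH2:3]1`

Formyl member: `Br[c:8]1[cH:1][cH:4]o[cH:5]1.C[C:9](C=O)=[CH2:3]>>C[C@:9]1(C=O)[C@@H:5]2O[C@@H:4]([CH:1]=[C:8]2Br)[CH2:3]1`

The two reactions shown share their class: either one, taken from left to right as drawn, is a Diels-Alder reaction.

Same in both members: the left-hand side has the bromofuran `Br[c:8]1[cH:1][cH:4]o[cH:5]1`, whose ring carbons are C8, C1, C4 and C5, and the bond changes are identical. Its partner differs by one group: in the cyano member it is `C[C:9](C#N)=[CH2:3]`, in the formyl member `C[C:9](C=O)=[CH2:3]`, each an alkene with a terminal methylene C3 double-bonded to C9 and a methyl group on C9. The right-hand side is one molecule each time: `C[C@@:9]1(C#N)[C@H:5]2O[C@H:4]([CH:1]=[C:8]2Br)[CH2:3]1` for the cyano member, `C[C@:9]1(C=O)[C@@H:5]2O[C@@H:4]([CH:1]=[C:8]2Br)[CH2:3]1` for the formyl member. It has two bonds the left-hand side lacks: C4-C3 and C5-C9. Drawn with alternating double bonds, the furan ring has C4-C1 and C8-C5 as double bonds; both drop to a single bond, while C1-C8 rises to a double bond. C3-C9 drops to a single bond too. C3 and C9 now bridge C4 and C5, so a six-membered carbon ring closes (C4, C3, C9, C5, C8, C1), and the ring oxygen links C4 and C5 across it. The changed group is the cyano group in one member, the formyl group in the other. It sits directly on C9, an atom whose bonds change: on the left on a carbon of the double bond C3-C9, on the right on a ring carbon bonded to C5 and C3.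

Two reaction energies within 1.0 kcal/mol of each other are too close to call; otherwise the more negative one is named as the lower; reactants and products keep the structures optimised at B3LYP-D3(BJ)/def2-SVP, at whichever level their energy is computed; what is compared throughout is the electronic reaction energy in the gas phase; both reaction energies are defined alike: the difference between the separate, relaxed molecules of the two sides, with the left-hand side subtracted.

Taken at B3LYP-D3(BJ)/def2-SVP, the reaction energy is -10.5 kcal/mol in the cyano member's case and -8.0 kcal/mol in the formyl member's: a difference of 2.5 kcal/mol, and the cyano member lies lower.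

The reaction energies at B3LYP-D3(BJ)/def2-TZVP are -5.9 kcal/mol (the cyano member) and -3.0 kcal/mol (the formyl member); the cyano member's reaction energy is the lower of the two, by 2.9 kcal/mol.

On paper, the formyl member's reaction forwards and the cyano member's backwards add up to an exchange, whose energy is the formyl member's reaction energy less the cyano member's.

From B3LYP-D3(BJ)/def2-SVP to B3LYP-D3(BJ)/def2-TZVP, +4.6 kcal/mol is the shift of the cyano member's reaction energy and +5.0 kcal/mol that of the formyl member's: the difference goes from +2.5 kcal/mol to +2.9 kcal/mol, a change of 0.4 kcal/mol.

In this class, where 3,580 pairs of 3,825 reactions are counted, a pair's difference changes by a median of 0.4 kcal/mol, against 7.7 kcal/mol for a reaction energy alone, both as sizes; in eight pairs out of ten the change is 0.9 kcal/mol or less; ranking is possible at B3LYP-D3(BJ)/def2-SVP for 2,304 pairs: at B3LYP-D3(BJ)/def2-TZVP the ranking comes out the same in 2,049, opposite in 27, too close to call in 228; this pair was itself counted.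

If the pair is a new one of this class, no correction is applied: the difference at B3LYP-D3(BJ)/def2-SVP is taken over at B3LYP-D3(BJ)/def2-TZVP, and eight times out of ten that misses by 0.9 kcal/mol or less; the lower member stays the lower in 2,049 of 2,304 pairs that can be ranked; one reaction energy alone shifts by 7.7 kcal/mol in the median, at least double the 0.4 kcal/mol of a difference; what is measured is the change of level, not the error of either level.

Carried over unchanged, this pair's difference would be off by 0.4 kcal/mol, within the 0.9 kcal/mol allowed; the ranking is the same both times: the cyano member lies lower at B3LYP-D3(BJ)/def2-SVP and at B3LYP-D3(BJ)/def2-TZVP.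

How often such an estimate holds was counted on some computed cases of the class; for further cases it may hold less often.

With the geometries unchanged, a better level, ωB97M-V/def2-TZVP, gives reaction energies of -15.0 kcal/mol for the cyano member and -12.3 kcal/mol for the formyl member.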